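In `C[C:7](=[CH2:3])[C:4](F)=[CH2:2].Fc1cc(F)cc(C[CH:5]=[O:6])c1>>C[C:7]1=[C:4](F)[CH2:2][C@H:5](Cc2cc(F)cc(F)c2)[O:6][CH2:3]1`, a methyl group sits on C7 and a fluorine atom on C4, while C2 and C3 are bare methylene ends. C5 is the aldehyde carbon: it carries one hydrogen and a methylene group joined to a phenyl ring with two fluorine substituents, and O6 is its oxygen. As drawn, from left to right, this step is a hetero-Diels-Alder reaction of a diene with a heterodienophile. Two bonds form, C2-C5 and C3-O6. C5-O6, C2-C4 and C7-C3 each drop to a single bond, and C4-C7 rises to a double bond. The product is a six-membered ring that holds O6 and keeps the fluorine atom on C4 and the methyl group on C7. At the saddle point the reacting atoms form a ring of six atoms, and the shape is exo.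

The saddle point and the minima on both sides were optimised at B3LYP-D3(BJ)/def2-SVP, and each other level named here is a single point on those structures. How high is the barrier, what is the reaction energy, and how far do these two numbers differ from level to level? The level is B3LYP-D3(BJ)/def2-SVP in the gas phase, the energies are given in electronic energy and a barrier is counted from the separated molecules, unless something else is named. The optimised structures give a barrier of 17.0 kcal/mol at B3LYP-D3(BJ)/def2-SVP in the gas phase, in electronic energy, above the separated molecules. For the two sides the calculation has a reaction energy of -30.0 kcal/mol at B3LYP-D3(BJ)/def2-SVP in the gas phase, in electronic energy, between the separate, relaxed molecules of the two sides.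

The next single point changes the basis set alone. It returns a barrier of 15.9 kcal/mol at B3LYP-D3(BJ)/6-31G(d)//B3LYP-D3(BJ)/def2-SVP in the gas phase, in electronic energy, above the separated molecules. The two sides stand at a reaction energy of -29.9 kcal/mol at B3LYP-D3(BJ)/6-31G(d)//B3LYP-D3(BJ)/def2-SVP in the gas phase, in electronic energy, between the separate, relaxed molecules of the two sides. From B3LYP-D3(BJ)/def2-SVP to B3LYP-D3(BJ)/6-31G(d)//B3LYP-D3(BJ)/def2-SVP the barrier, counted from the separated molecules, falls by 1.1 kcal/mol; both barriers are in electronic energy in the gas phase.

The following single point goes back to the basis set of the geometry and leaves out the dispersion term. It returns a barrier of 25.9 kcal/mol at B3LYP/def2-SVP//B3LYP-D3(BJ)/def2-SVP in the gas phase, in electronic energy, above the separated molecules. The two sides stand at a reaction energy of -23.3 kcal/mol at B3LYP/def2-SVP//B3LYP-D3(BJ)/def2-SVP in the gas phase, in electronic energy, between the separate, relaxed molecules of the two sides. From B3LYP-D3(BJ)/def2-SVP to B3LYP/def2-SVP//B3LYP-D3(BJ)/def2-SVP the barrier, counted from the separated molecules, rises by 8.9 kcal/mol; both barriers are in electronic energy in the gas phase.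

The third single point leaves out that term and also uses the other basis set. Its result is a barrier of 24.7 kcal/mol at B3LYP/6-31G(d)//B3LYP-D3(BJ)/def2-SVP in the gas phase, in electronic energy, above the separated molecules. For the two sides it has a reaction energy of -23.2 kcal/mol at B3LYP/6-31G(d)//B3LYP-D3(BJ)/def2-SVP in the gas phase, in electronic energy, between the separate, relaxed molecules of the two sides. From B3LYP-D3(BJ)/def2-SVP to B3LYP/6-31G(d)//B3LYP-D3(BJ)/def2-SVP the barrier, counted from the separated molecules, rises by 7.7 kcal/mol; both barriers are in electronic energy in the gas phase.

The last two single points change functional and basis set at once. One of them returns a barrier of 18.0 kcal/mol at PBE0-D3(BJ)/def2-TZVP//B3LYP-D3(BJ)/def2-SVP in the gas phase, in electronic energy, above the separated molecules. Its two sides stand at a reaction energy of -33.1 kcal/mol at PBE0-D3(BJ)/def2-TZVP//B3LYP-D3(BJ)/def2-SVP in the gas phase, in electronic energy, between the separate, relaxed molecules of the two sides. From B3LYP-D3(BJ)/def2-SVP to PBE0-D3(BJ)/def2-TZVP//B3LYP-D3(BJ)/def2-SVP the barrier, counted from the separated molecules, moves by 1.0 kcal/mol: the two values count as about the same; both barriers are in electronic energy in the gas phase. The other returns a barrier of 24.0 kcal/mol at M06-2X/def2-TZVP//B3LYP-D3(BJ)/def2-SVP in the gas phase, in electronic energy, above the separated molecules. Its two sides stand at a reaction energy of -29.8 kcal/mol at M06-2X/def2-TZVP//B3LYP-D3(BJ)/def2-SVP in the gas phase, in electronic energy, between the separate, relaxed molecules of the two sides. From B3LYP-D3(BJ)/def2-SVP to M06-2X/def2-TZVP//B3LYP-D3(BJ)/def2-SVP the barrier, counted from the separated molecules, rises by 7.0 kcal/mol; both barriers are in electronic energy in the gas phase.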